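Student: If someone sees only the drawn structures of this fragmentation, how close can they come to its barrier and to the geometry of its transition state?

Tutor: Let us begin with what the forecaster could see, and what not. It saw the starting molecule `C[O:2][CH2:3][CH2:10][CH:4]([OH:1])[OH:6]` and the three fragments `[H]/[O+]=[C-]\O`, `C=C` and `CO`. It was also told which bonds change, and at which level and in which medium the answer was wanted. It saw no energy, no length and no bond order.

The drawn structures already tell the following. H4 sits on C4, the carbon that carries the two hydroxyl groups O1 and O6. O2 is the ether oxygen, joined to C3, and C3 is joined to C10, which leads back to C4. In the step O2-H4 forms. C4-H4 breaks, C3-O2 breaks, and C4-C10 breaks. C3 and C10 leave as the two-carbon fragment, O2 leaves with its methyl group and H4, and C4 keeps only its two oxygen atoms.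

Now the reasoning. The forecaster reasoned that three bonds break while only one forms, and that a divalent carbon is born at C4. It reasoned that the lone pairs of the two hydroxyl groups would steady that carbon, yet it still expected the product side to lie very high in energy. From this it expected a large barrier. The forecaster argued that a strongly uphill step should have its transition state shifted toward the products. On the geometry, it expected C3-O2 to be stretched well beyond an ordinary single bond. It expected O2-H4 to be fairly short already.

Next, what the calculation gives, starting with the geometry. The saddle point shows lengths of 1.31 Å for O2-H4 and 1.28 Å for C4-H4 and 2.14 Å for C3-O2 and 2.23 Å for C4-C10 at the transition state. For reference, the starting geometry has C3-O2 at 1.41 Å at the reactant end of the path, and the methanol end has O2-H4 at 0.98 Å at the product end of the path. The reacting atoms form a ring of five atoms, and the calculation finds a single imaginary frequency of 1082i cm-1.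

To judge how far each bond has come, a convention is needed: the bond orders are of Wiberg's kind, in the IAO basis and the charges are IAO charges, at B3LYP-D3(BJ)/def2-SVP. For the hydrogen transfer, O2-H4 stands at 43% of its change in bond order at the transition state, and C4-H4 stands at 42% of its change in bond order. For the two bonds between heavy atoms, C3-O2 stands at 72% of its change in bond order, and C4-C10 stands at 68% of its change in bond order. Over all of them, on average the four forming and breaking bonds stand at 56% of their change in bond order. As for the course of the reaction, the path has a single stage.

Now the energies, and again a convention comes in front: the level is ωB97M-V/def2-TZVP//B3LYP-D3(BJ)/def2-SVP in the gas phase and the energies are given in electronic energy, unless something else is named; a barrier is counted from the minimum at the reactant end of the path. For the energy difference between the two ends, the calculation gives a reaction energy of 57.2 kcal/mol in electronic energy between the minima at the two ends of the path at ωB97M-V/def2-TZVP//B3LYP-D3(BJ)/def2-SVP in the gas phase. For the climb itself, the same saddle point gives a barrier in electronic energy above the minimum at the reactant end of the path in the gas phase of 89.9 kcal/mol at B3LYP-D3(BJ)/def2-SVP, 100.3 kcal/mol at M06-2X/def2-TZVP and 97.7 kcal/mol at ωB97M-V/def2-TZVP.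

That leaves the verdicts, item by item. On the forming bond to hydrogen: the blind forecast of 1.25 Å for O2-H4 at the transition state came out 0.06 Å too short, which counts as a hit. On the carbon-oxygen bond of the ether: the forecast of 2.05 Å for C3-O2 came out 0.09 Å too short, which counts as a hit. On the place of the transition state along the path: the blind forecast that the transition state would be late does not hold: the transition state is central. On the height of the climb: the blind forecast of 63.0 kcal/mol for the barrier in electronic energy above the minimum at the reactant end of the path at ωB97M-V/def2-TZVP//B3LYP-D3(BJ)/def2-SVP in the gas phase came out 34.7 kcal/mol too low.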